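`O=[C:3]1[CH2:2][C@@H:7](c2cccc(Cl)c2)[O:1]1`

The carbon C7 of `O=[C:3]1[CH2:2][C@@H:7](c2cccc(Cl)c2)[O:1]1` bears a phenyl ring with a chlorine atom meta to the point of attachment, along with one hydrogen, and it is the one stereocentre of the molecule. Its neighbour C2 is a methylene group with two hydrogens and no other substituent. C3 bears a carbonyl oxygen, which carries no label, and is joined to C2 on one side and to the ring oxygen O1 on the other. O1 bears no hydrogen and links C3 to C7. The drawn molecule is a four-membered ring of C2, C3, O1 and C7. The aryl ring is attached at C7 alone, and C2, C3 and O1 carry no aryl group. The step as drawn runs `O=[C:3]1[CH2:2][C@@H:7](c2cccc(Cl)c2)[O:1]1>>O=[C:3]=[O:1].Clc1cccc([CH:7]=[CH2:2])c1`. As drawn, from left to right, this step is a loss of carbon dioxide from a beta-lactone ([2+2] cycloreversion to an alkene).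

Two bonds of the ring break in this step: C2-C3, between the methylene carbon and the carbonyl carbon, and C7-O1, between the benzylic carbon and the ring oxygen. These two bonds lie opposite each other in the ring and share no atom. The other two ring bonds stay and change in order. C2-C7 rises to a double bond, and this pair of carbons leaves as the alkene `[CH2:2]=[CH:7]c1cccc(Cl)c1`, in which C2 is the methylene end and C7 holds its hydrogen and the aryl group. O1-C3 rises to a double bond, and C3 ends with two double bonds to oxygen in `O=[C:3]=[O:1]`, one to O1 and one to the carbonyl oxygen that it already bore. Atoms that are apart in the reactant stay apart, and no hydrogen moves: C2 keeps two and C7 keeps one. One molecule gives two. The stereocentre at C7 is gone in the alkene, where C7 has three neighbours.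

At B3LYP-D3(BJ)/def2-SVP in the gas phase: electronic energies, counted from the minimum at the reactant end of the path; a bond's progress is the share made of its change in Wiberg bond order between the path's two ends. The step has a barrier of 33.0 kcal/mol and a reaction energy of -16.4 kcal/mol. The saddle point has C2-C3 at 1.73 Å (bond order 0.63) and C7-O1 at 2.23 Å (bond order 0.17). There the two breaking bonds have come 58% of their way on the mean; in its class, 142 steps computed alike, the median is 59% and eight of ten lie between 57% and 60%: this step lies at the lower edge of that span. Up to a reaction energy of -14.7 kcal/mol, their median, these steps make up the more downhill half, with saddle points at a median of 59%; the other half at 59%: in this class the two halves do not part clearly; this step is of the more downhill half. Its class beside two others computed alike, in the order of their median reaction energies; each gives that median and the median of how far the bonds have come at the saddle points: 145 steps of the kind a 1,3-dipolar cycloaddition of an azide to an alkyne: -66.6 kcal/mol, 22%; this step's own class, 142 steps: -14.7 kcal/mol, 59%; 409 steps of the kind a retro-hetero-Diels-Alder loss of carbon dioxide from a 3,6-dihydro-2-pyranone to a diene: -0.4 kcal/mol, 53%. Over the steps of this step's class the bond in C2-C3's place is the further along at the saddle point in 0 of every 100, the one in C7-O1's place in 98; in 2 the two are level or no call can be made; in this step C7-O1 is the further along.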